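Which bonds have to be made and broken in `CO[c:6]1o[cH:1][cH:3][cH:8]1.N#C[C:2]#[C:9]C#N>>CO[C@:6]12O[C@H:1]([CH:3]=[CH:8]1)[C:9](C#N)=[C:2]2C#N`?

As drawn, from left to right, this step is a Diels-Alder reaction with an alkyne as the dienophile.

Two bonds form, C6-C2 and C1-C9, and no bond breaks. Four other bonds change their order. C6-C8 drops to a single bond, C3-C1 drops to a single bond, C8-C3 rises to a double bond, and the triple bond C2-C9 drops to a double bond.

What are the two molecules? `CO[c:6]1[cH:8][cH:3][cH:1]o1` is a furan, a ring of four carbons and one oxygen. Its carbons run C6, C8, C3, C1, and the ring oxygen links C1 to C6. `N#C[C:2]#[C:9]C#N` is an alkyne whose two carbons, C2 and C9, each carry a cyano group.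

What sits at the reacting atoms? C6 bears the methoxy group and the ring oxygen, and it carries no hydrogen. C1 bears the ring oxygen and one hydrogen. C8 and C3 each bear one hydrogen. The two ends of the furan's carbon chain therefore differ: a methoxy group stands on C6, and a hydrogen stands on C1. The two ends of the alkyne are alike as drawn, with one cyano group on C2 and one on C9.

What is new in the product? It is a bicycle: the oxygen bridges C6 and C1, and these two atoms are also linked through C8 and C3 and through C2 and C9. C6 now bears the methoxy group, the oxygen, C8 and C2. C1 bears its hydrogen, the oxygen, C3 and C9. The new C2-C9 double bond carries the two cyano groups.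

Gas phase, electronic energies, barriers from the separated molecules; the geometries come from B3LYP-D3(BJ)/def2-SVP. -1.1 kcal/mol: by so much this step's barrier moves from M06-2X/def2-TZVP, 11.6 kcal/mol, to ωB97M-V/def2-TZVP, 10.5 kcal/mol. Of its class 78 steps are computed alike: for them that move has a median of +0.1 kcal/mol, and eight of ten lie between -0.5 kcal/mol and +0.7 kcal/mol: this step lies under the lower end of that span. Between M06-2X/def2-TZVP and ωB97M-V/def2-TZVP the class's median move is small, +0.1 kcal/mol: on a next step of this class computed alike it is the allowance that counts: 0.6 kcal/mol around the barrier at M06-2X/def2-TZVP with the median added, as in eight of ten or more of these steps. For this step the sum did not come within the allowance: 11.7 kcal/mol, 1.2 kcal/mol from its barrier at ωB97M-V/def2-TZVP; without the median added the miss is 1.1 kcal/mol; this step is one of the 78 steps counted.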